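`C[Si](C)(C)[N:6]=[N+:9]=[N-:8].Cl[C:3]#[CH:2]>>C[Si](C)(C)[n:6]1[n:9][n:8][cH:2][c:3]1Cl`

`C[Si](C)(C)[N:6]=[N+:9]=[N-:8].CC[C:3]#[CH:2]>>CC[c:3]1[n:6]([Si](C)(C)C)[n:9][n:8][cH:2]1`

The two reactions drawn here belong to one class: read from left to right, each is a 1,3-dipolar cycloaddition of an azide to an alkyne.

Both the chloro member and the ethyl member start from one azide, trimethylsilyl azide: a silicon atom with three methyl groups, bonded to N6 of the nitrogen chain N6, N9, N8. In each member this azide meets a terminal alkyne, whose triple bond joins C3 to C2 and whose C2 carries a hydrogen. Two bonds form in both reactions, N6-C3 and N8-C2, and no bond breaks as drawn. N6-N9, N9-N8 and C3-C2 link the same atoms in the products, as bonds of the new ring. The one group that is changed stands on C3: a chlorine atom in the chloro member, and an ethyl group, bonded through its methylene carbon, in the ethyl member. C3 is an atom of the new bond N6-C3, and the changed group is attached directly to it. Each product is a triazole, a ring of five atoms, N6, N9, N8, C2 and C3, with the trimethylsilyl group on N6 and a hydrogen on C2. In this ring C3 is bonded to N6, and the chlorine atom or the ethyl group stands beside the silylated nitrogen.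

Which barrier is the lower is said only for gaps over 1.0 kcal/mol; the zero of both barriers is the separated molecules; the numbers compared are electronic energies at B3LYP-D3(BJ)/def2-SVP; both media are asked on one set of geometries, optimised in the gas phase. In the gas phase the barrier is 15.5 kcal/mol for the chloro member and 17.3 kcal/mol for the ethyl member: the chloro member has the lower one, by 1.8 kcal/mol. In a conductor-like polarizable continuum model of toluene the calculation gives 16.4 kcal/mol for the chloro member and 18.3 kcal/mol for the ethyl member; between the two lies a gap of 1.9 kcal/mol, the chloro member being the lower. Between the gas phase and the conductor-like model of toluene the two barriers move by +0.9 kcal/mol (the chloro member) and +1.0 kcal/mol (the ethyl member); the gap between the two, counted as the ethyl member's barrier less the chloro member's, changes from +1.8 kcal/mol to +1.9 kcal/mol, by 0.1 kcal/mol. Across 420 counted pairs of 327 reactions in this class, a single barrier moves by a median of 1.2 kcal/mol, the gap of a pair by a median of 0.2 kcal/mol, signs left aside; eight of ten gaps keep within 0.5 kcal/mol; the order that is called in the gas phase, in 226 pairs, stands in the conductor-like model of toluene in 201, is turned round in none and is too close to call in 25; the count holds this pair too. Should a further pair of this class come up, the estimate of the gap in the conductor-like model of toluene is the gap in the gas phase, to within 0.5 kcal/mol in eight cases of ten; a barrier by itself moves by 1.2 kcal/mol in the median, at least twice as far as a gap (0.2 kcal/mol); these numbers are on the change of medium alone, not on how true the continuum model is. The gap of this pair moves by 0.1 kcal/mol, which lies within the 0.5 kcal/mol of eight in ten; the order of the two holds, with the chloro member the lower in the gas phase as in the conductor-like model of toluene.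

How often such an estimate holds was counted on some computed cases of the class; for further cases it may hold less often.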